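The ring of atoms in which the bonds change belongs to this reaction: `COC(OC)[S@:8](=O)[O:2][CH2:1][CH:9]=[C:3](C)C>>COC(OC)[S:8](=O)(=[O:2])[C:3](C)(C)[CH:9]=[CH2:1]`. The step drawn here, read from left to right, is a [2,3] rearrangement of an allyl sulfinate to an allyl sulfone. At the saddle point the reacting atoms S8, O2, C1, C9 and C3 form a ring of five atoms. In the reactant, the sulfur atom S8 is drawn as a stereocentre and carries a dimethoxymethyl group, a doubly bonded oxygen and the ester oxygen O2. O2 is joined to the methylene carbon C1, and C1 is joined to C9, a carbon with one hydrogen. C9 is doubly bonded to C3, and C3 bears two methyl groups. The C1-O2 bond breaks and the C3-S8 bond forms. O2-S8 rises to a double bond, C9-C1 rises to a double bond, and C3-C9 drops to a single bond. In the product, S8 carries two doubly bonded oxygens and a bond to C3, and C3 now bears S8, two methyl groups and a vinyl group built from C9 and C1. Harmonic frequencies, geometries and energies all come from B3LYP-D3(BJ)/def2-SVP, gas phase; both barriers are heights above the reactant at its lowest located minimum; throughout this class one molecule passes through the saddle point. No vibration is ever at rest; what all of them keep at absolute zero is the zero-point energy, and its change enters the barrier. This step's barrier is 28.0 kcal/mol in electronic energy and 26.3 kcal/mol with zero-point energy: a correction of -1.7 kcal/mol. 98 of this class's steps give a median correction of -1.2 kcal/mol; their middle four fifths span -1.5 kcal/mol to -0.9 kcal/mol; the step told here lies under that range. Once 1.2 kcal/mol was taken off, the electronic barrier came within the margin, 0.3 kcal/mol, of the barrier with zero-point energy in at least four of five counted steps; estimate a further step likewise. Applied here the rule yields 26.8 kcal/mol, the calculation 26.3 kcal/mol; that leaves 0.5 kcal/mol, which is outside the margin.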